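How far along its path does the saddle point of this step lie, and how does that position stand among the steps of its class?

At the reactant end of the path, before any bond has started to change, two molecules are present, `Cl[C]Cl` and `C#CC(C)(C)c1ccc(Cl)cc1`, and the reaction as drawn runs `[Cl:5][C:6][Cl:8].CC(C)(c1ccc(Cl)cc1)[C:9]#[CH:2]>>CC(C)(c1ccc(Cl)cc1)[C:9]1=[CH:2][C@:6]1([Cl:5])[Cl:8]`. The step drawn here, read from left to right, is an addition of a singlet carbene to an alkyne (a cyclopropene forms).

The carbene is dichlorocarbene: a single carbon, C6, bound to Cl5 and Cl8 and to nothing else. It carries no hydrogen and no carbon substituent. The other partner is a terminal alkyne, with its triple bond between C2 and C9. C2 is the terminal carbon and carries one hydrogen. C9 carries a quaternary carbon, and that carbon bears two methyl groups and a benzene ring. The ring has a chlorine atom para to the quaternary carbon. The two alkyne carbons therefore differ as drawn: a hydrogen on C2, a quaternary carbon on C9. Nothing changes at the benzene ring or at its chlorine atom, and the two methyl groups stay as they are.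

Two bonds form, and both run to the carbene carbon: C6-C2 forms and C6-C9 forms. No bond breaks as drawn. C2-C9, a triple bond in the alkyne, stands as a double bond in the product. Cl5 and Cl8 both stay on C6, drawn as single bonds on both sides of the arrow.

The product is the cyclopropene `CC(C)([C:9]1=[CH:2][C:6]1([Cl:5])[Cl:8])c1ccc(Cl)cc1`. C2, C6 and C9 make up its three-membered ring. C6 is now a ring carbon with four bonds, two to chlorine and two to the ring carbons C2 and C9. C2 keeps its hydrogen and C9 keeps its quaternary carbon, so each neighbour of C6 in the ring bears the group it bore in the alkyne. The ring double bond joins the carbon with the hydrogen to the carbon with the quaternary substituent.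

A bond's progress is the share made of its change in Wiberg bond order from end to end of the path; the energies, electronic, in the gas phase, at B3LYP-D3(BJ)/def2-SVP, count from the complex of the two partners. 3.6 kcal/mol up to the saddle point, -67.4 kcal/mol from end to end of the path. The saddle point has C6-C2 at 2.61 Å (bond order 0.25) and C6-C9 at 2.17 Å (bond order 0.27). 25%: so far, on the mean, the two forming bonds have come at the saddle point; over 83 steps of the class, computed alike, the median is 25%, and the middle eight tenths run from 19% to 36%: this step lies inside that span. Cut in two at their median reaction energy, -66.5 kcal/mol, these steps part so: the more downhill half has its saddle points at a median of 25%, the other half at 28%: in this class the bonds have come less far at the saddle points of the more downhill steps; this step is of the more downhill half. Beside two other classes computed alike, from the most downhill on, each with its median reaction energy and the median of how far the bonds have come at its saddle points: this step's class, 83 steps: -66.5 kcal/mol, 25%; a [2+2] cycloaddition of a ketene with a carbonyl compound to a beta-lactone, 371 steps: -30.4 kcal/mol, 34%; a retro-hetero-Diels-Alder loss of sulfur dioxide from a sultine to a diene, 63 steps: +7.4 kcal/mol, 56%. On a next step of this step's class allow for 11 points to either side of the class's median: eight of ten or more of its steps lie within that; less far the more downhill that next step is.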